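What sits on the atoms that react? In `CC[C:5](/[CH:3]=[CH:7]\[CH:4]=[CH2:1])=[CH2:9]` the two ends of the chain, C1 and C9, are both plain methylene carbons. The ethyl group stands on C5, next to C9. The double bond between C3 and C7 is drawn so that both ends lie on the same side of it. In `CC[C:5]1=[CH:3][CH:7]=[CH:4][CH2:1][CH2:9]1` a new bond C1-C9 forms and closes a six-membered ring. C4-C7 rises to a double bond and so does C3-C5. C1-C4 drops to a single bond, and the same holds for C7-C3 and C5-C9.

What would one expect without a computer? The forecaster reasoned that the closure passes through a single transition state. It reasoned that the growing bond should repay part of the cost of the double bond given up. The forecaster thought that the reactant would rest in an extended shape, and that twisting it into a ring-like shape would add to the barrier. It reasoned that the ethyl group should hardly touch the barrier, and that two unsubstituted ends should keep the barrier at the low end for closures of this kind. The forecaster argued that trading a double bond for a single bond in a six-membered ring should release energy, and that some lost conjugation would be set against this.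

Which conventions must be fixed before any energy is quoted? Here barriers are counted from the reactant at its lowest located minimum; unless something else is named they are given in electronic energy, in the gas phase, at ωB97M-V/def2-TZVP//B3LYP-D3(BJ)/def2-SVP. For the climb the calculation finds a 28.1 kcal/mol barrier in electronic energy above the reactant at its lowest located minimum at ωB97M-V/def2-TZVP//B3LYP-D3(BJ)/def2-SVP in the gas phase. On this height, the blind forecast of 29.0 kcal/mol for the barrier in electronic energy above the reactant at its lowest located minimum at ωB97M-V/def2-TZVP//B3LYP-D3(BJ)/def2-SVP in the gas phase was 0.9 kcal/mol too high, which counts as a hit.

What does the kind of energy do to it? As a start, going from electronic energy to electronic energy with zero-point energy at B3LYP-D3(BJ)/def2-SVP in the gas phase moves the barrier, counted from the reactant at its lowest located minimum, by 0.6 kcal/mol, which counts as about the same. Next, going from electronic energy to enthalpy at B3LYP-D3(BJ)/def2-SVP in the gas phase lowers the barrier, counted from the reactant at its lowest located minimum, by 1.1 kcal/mol. Then going from electronic energy to free energy (harmonic, 1 atm) at B3LYP-D3(BJ)/def2-SVP in the gas phase moves the barrier, counted from the reactant at its lowest located minimum, by 0.3 kcal/mol, which counts as about the same. With the low modes treated separately, going from electronic energy to free energy (low modes after Grimme, 1 atm) at B3LYP-D3(BJ)/def2-SVP in the gas phase moves the barrier, counted from the reactant at its lowest located minimum, by 0.1 kcal/mol, which counts as about the same. The standard state of a dissolved species is a fixed concentration of one mole per litre in place of a fixed gas pressure. In that state the saddle point stands at a 27.8 kcal/mol barrier in free energy (harmonic, 1 M) above the reactant at its lowest located minimum at ωB97M-V/def2-TZVP//B3LYP-D3(BJ)/def2-SVP in the gas phase.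

From where else can the count begin? Taken from the end of the path, the computed value is a 24.6 kcal/mol barrier in electronic energy above the minimum at the reactant end of the path at ωB97M-V/def2-TZVP//B3LYP-D3(BJ)/def2-SVP in the gas phase.

What of the two sides of the equation? The optimised structures yield a reaction energy in electronic energy between the separate, relaxed molecules of the two sides at ωB97M-V/def2-TZVP//B3LYP-D3(BJ)/def2-SVP in the gas phase that comes to -23.3 kcal/mol. The blind forecast of -17.0 kcal/mol for the reaction energy in electronic energy between the separate, relaxed molecules of the two sides at ωB97M-V/def2-TZVP//B3LYP-D3(BJ)/def2-SVP in the gas phase was 6.3 kcal/mol too high.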